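In `COc1ccc([CH:1]=[N+:4]=[N-:7])cc1` the reacting carbon C1 carries one hydrogen and the para-methoxyphenyl ring, and it is joined through N4 to the terminal nitrogen N7, which bears no substituent. In `C[C:2]#[CH:8]` the two carbons of the triple bond differ by one group: C2 carries the methyl group and C8 carries a hydrogen. The three-atom unit of C1, N4 and N7 can add across the triple bond in two orientations, and each gives a five-membered ring that contains both nitrogens.

On the substituted carbon at carbon path, C1-C2 forms and N7-C8 forms, and the product is `COc1ccc([C@H:1]2[N:4]=[N:7][CH:8]=[C:2]2C)cc1`, in which the methyl-bearing carbon is the ring neighbour of the aryl-bearing carbon. On the substituted carbon at nitrogen path, C1-C8 forms and N7-C2 forms, and the product is `COc1ccc([C@H:1]2[N:4]=[N:7][C:2](C)=[CH:8]2)cc1`, in which the methyl-bearing carbon is bonded to N7 and the ring carbon with a hydrogen lies next to C1. In both products C1 has become a saturated carbon. In both paths the reacting atoms form a ring of five atoms at the transition state.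

From the structures alone, the forecaster reasoned that the methoxyphenyl group would make C1 the nucleophilic end of the diazo unit. It reasoned that the methyl group of propyne would push electron density onto C2, and that C8 would then be the end that accepts C1; this polarity is probably mistaken, as the methyl group shifts the π density towards the terminal carbon C8. The forecaster argued that aryl and methyl would share one region of the forming ring when C1 meets C2, and that the unsubstituted N7 would tolerate the methyl-bearing carbon. The forecaster expected that the substituted carbon at nitrogen path would have the lower barrier.

For the energies, the level is ωB97M-V/def2-TZVP//B3LYP-D3(BJ)/def2-SVP in the gas phase and the energies are given in electronic energy, unless something else is named; a barrier is counted from the separated molecules. On the two barriers, the blind forecast that the substituted carbon at nitrogen path would have the lower barrier does not hold: the barrier in electronic energy above the separated molecules at ωB97M-V/def2-TZVP//B3LYP-D3(BJ)/def2-SVP in the gas phase on the substituted carbon at nitrogen path, 16.9 kcal/mol, and that on the substituted carbon at carbon path, 17.3 kcal/mol, are about the same.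

The geometries of the two saddle points come next. The optimised structure of the one has lengths of 2.28 Å for C1-C2 and 2.24 Å for N7-C8 at the transition state of the substituted carbon at carbon path. That of the other has lengths of 2.23 Å for C1-C8 and 2.32 Å for N7-C2 at the transition state of the substituted carbon at nitrogen path. To say how far these bonds have come a definition is needed: by bond order is meant the Wiberg bond order in the IAO basis, at B3LYP-D3(BJ)/def2-SVP. On that scale, the mean share of their change in bond order that the two forming bonds have made at the transition state of the substituted carbon at nitrogen path, 27%, and that at the transition state of the substituted carbon at carbon path, 27%, are about the same, and the transition state is early in both paths. Within one of the two saddle points the two new bonds can be set against each other: at the transition state of the substituted carbon at carbon path, C1-C2 and N7-C8 are about equally far along. A single index for the evenness of all the bond changes is available for both paths, and the synchronicity at the transition state of the substituted carbon at carbon path, 0.95, is larger than that at the transition state of the substituted carbon at nitrogen path, 0.88.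

What the two rings are worth relative to the starting molecules is a separate question, and here the reaction energy in electronic energy between the separate, relaxed molecules of the two sides at ωB97M-V/def2-TZVP//B3LYP-D3(BJ)/def2-SVP in the gas phase on the substituted carbon at nitrogen path, -53.6 kcal/mol, and that on the substituted carbon at carbon path, -53.3 kcal/mol, are about the same. The barriers can also be read at the level of the geometries themselves, where the barrier in electronic energy above the separated molecules at B3LYP-D3(BJ)/def2-SVP in the gas phase on the substituted carbon at nitrogen path, 13.5 kcal/mol, and that on the substituted carbon at carbon path, 13.9 kcal/mol, are about the same.

Back at the level adopted for the energies, the barrier in electronic energy above the separated molecules at ωB97M-V/def2-TZVP//B3LYP-D3(BJ)/def2-SVP in the gas phase of the substituted carbon at carbon path and that of the substituted carbon at nitrogen path lie 0.4 kcal/mol apart, which counts as about the same. As far as this calculation goes, the substituted carbon at nitrogen path and the substituted carbon at carbon path lie too close to name a winner.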